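`CC[N+:4](=[CH2:7])[O-:5].CC(=O)[N:3]=[C:2]=S`

Five atoms, C7, N4, O5, N3 and C2, make up the ring in which the bonds change at the saddle point of `CC[N+:4](=[CH2:7])[O-:5].CC(=O)[N:3]=[C:2]=S>>CC[N:4]1[CH2:7][C:2](=S)[N:3](C(C)=O)[O:5]1`. As drawn, from left to right, this step is a 1,3-dipolar cycloaddition of a nitrone to an isothiocyanate. This way round at the carbon-nitrogen double bond is one of several ways in which these two partners could add: at either double bond of the isothiocyanate group, and either way round at each; calculation alone does not settle which way such partners take in an experiment.

The drawing shows what has to happen. C7 is the methylene end of the nitrone, doubly bonded to N4, and N4 also carries the ethyl group and O5. C2 is the carbon of the isothiocyanate group that stands between N3 and the sulfur, and N3 carries the acetyl group. Two bonds form, C7-C2 and O5-N3. C7-N4 drops to a single bond, and so does C2-N3, while the sulfur stays doubly bonded to C2. The product as drawn is a five-membered ring, `CCN1CC(=S)N(C(C)=O)O1`.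

The saddle point and the minima on both sides were optimised at B3LYP-D3(BJ)/def2-SVP, and every other level here is a single point on those geometries. How high does this saddle point stand above the two separated molecules? How far does that figure differ from one level to another, and what does each level give for the step as a whole?

What follows is electronic energy at B3LYP-D3(BJ)/def2-SVP in the gas phase, with each barrier counted from the separated molecules, wherever nothing else is named. At the saddle point the calculation gives a barrier that comes to 18.5 kcal/mol above the separated molecules, in electronic energy at B3LYP-D3(BJ)/def2-SVP in the gas phase. For the step as a whole there is a reaction energy that comes to 9.1 kcal/mol between the separate, relaxed molecules of the two sides, in electronic energy at B3LYP-D3(BJ)/def2-SVP in the gas phase.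

Next comes M06-2X/6-31G(d), the smaller name of the two single-point levels to read. Its single point yields a barrier that comes to 19.8 kcal/mol above the separated molecules, in electronic energy at M06-2X/6-31G(d)//B3LYP-D3(BJ)/def2-SVP in the gas phase. The step as a whole carries a reaction energy that comes to -0.3 kcal/mol between the separate, relaxed molecules of the two sides, in electronic energy at M06-2X/6-31G(d)//B3LYP-D3(BJ)/def2-SVP in the gas phase. With B3LYP-D3(BJ)/def2-SVP as the reference, M06-2X/6-31G(d)//B3LYP-D3(BJ)/def2-SVP gives a barrier, counted from the separated molecules, that is 1.3 kcal/mol higher, in electronic energy in the gas phase.

The remaining level is M06-2X/6-311+G(d,p), with the same functional and another basis set. On the same structures it yields a barrier that comes to 24.9 kcal/mol above the separated molecules, in electronic energy at M06-2X/6-311+G(d,p)//B3LYP-D3(BJ)/def2-SVP in the gas phase. For the step as a whole the calculation arrives at a reaction energy that comes to 6.2 kcal/mol between the separate, relaxed molecules of the two sides, in electronic energy at M06-2X/6-311+G(d,p)//B3LYP-D3(BJ)/def2-SVP in the gas phase. With B3LYP-D3(BJ)/def2-SVP as the reference, M06-2X/6-311+G(d,p)//B3LYP-D3(BJ)/def2-SVP gives a barrier, counted from the separated molecules, that is 6.4 kcal/mol higher, in electronic energy in the gas phase.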